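A: The first reaction is `[O-]/C=[CH:6]/[NH+:7]=[CH2:12].N[CH:13]=O>>N[C:13](=O)[CH2:12][NH:7][CH2:6]C=O`, and the second reaction is `C[CH:9]=[O:5].N=[C:8]=[NH:11]>>[H]/N=[C:8]1\[O:5][CH:9](C)[NH:11]1`.

B: Begin with the first reaction and its charged nitrogen, N7.

A: N7 carries a plus charge and one hydrogen, and a double bond joins it to the methylene end, C12. Its other neighbour is C6, which has one hydrogen and a carbon-carbon double bond to the next carbon. That next carbon has a hydrogen of its own and the oxygen with the minus charge. The molecule is a short open chain with a plus charge at nitrogen and a minus charge at oxygen.

B: Now the partner, with its carbon C13.

A: That is formamide. C13 has an amino group, a carbonyl oxygen and the hydrogen H13. The amino group keeps both its hydrogens from start to end, and the carbonyl oxygen stays on C13.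

B: Name the bonds at C13 and at C12.

A: C13-H13 breaks and C12-C13 forms. H13 reappears on C6, where C6-H13 forms. C12-N7 drops to a single bond. In the same step the double bond between C6 and the next carbon is gone, and the carbon with the oxygen has become an aldehyde carbon.

B: Read the product along the chain, from the amide group to the aldehyde group.

A: The amide group sits on C12, now a methylene between C13 and N7. N7 is a neutral amine nitrogen with one hydrogen, C6 is a methylene carrying the former H13, and the aldehyde group stands at the far end. Both charges of the start are gone, and an uncharged chain is there in their place.

B: Keep H13 in view: it starts on C13 and ends on C6.

A: Each barrier is counted from the separated molecules; all stand at ωB97M-V/def2-TZVP on geometries from B3LYP-D3(BJ)/def2-SVP in the gas phase. Zero-point and thermal terms come from a frequency calculation at B3LYP-D3(BJ)/def2-SVP, at 298.15 K. From electronic energy to free energy, the first reaction's barrier in kcal/mol reads 28.0 (electronic energy), 27.4 (zero-point energy added), 26.7 (enthalpy), 39.1 (free energy, harmonic, 1 atm), 37.6 (free energy, low modes after Grimme, 1 M).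

B: On to the second reaction and the aldehyde oxygen, O5.

A: Acetaldehyde supplies C9, which has a methyl group, one hydrogen and a double bond to O5. Its partner is a carbodiimide: C8 stands between two nitrogens with a double bond to each, N11 being one of them, and each nitrogen has one hydrogen. Neither molecule has a formal charge.

B: Name the bonds around C8 and the ring they make.

A: O5-C8 forms and C9-N11 forms. C9-O5 drops to a single bond, and N11-C8 drops to a single bond. The product has a ring of four atoms, running C8, O5, C9, N11. Outside the ring C8 keeps its double bond to the other nitrogen, and C9 keeps the methyl group. Every hydrogen of the start stands on the same atom at the end. From electronic energy to free energy, the second reaction's barrier in kcal/mol reads 33.0 (electronic energy), 35.0 (zero-point energy added), 33.9 (enthalpy), 46.0 (free energy, harmonic, 1 atm), 44.2 (free energy, low modes after Grimme, 1 M). From 1 atm to 1 M both free-energy barriers fall by 1.9 kcal/mol at 298.15 K (RT ln 24.46): in each reaction two molecules become one saddle point. The low modes' treatment after Grimme moves the first reaction's barrier by about +0.3 and the second's by about +0.1 kcal/mol in the last step, apart from the standard state.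

B: Now lay the drawings next to each other, the chain with its amide group beside the ring with its methyl group.

A: The first reaction starts with charges on nitrogen and oxygen, the second reaction with uncharged molecules, and each ends uncharged. The first reaction gains a new carbon-carbon bond, the second reaction a new carbon-nitrogen bond and a new carbon-oxygen bond. Side by side, in the first reaction a hydrogen is among the atoms whose bonds form or break, in the second reaction none is; both start from two molecules and end as one; the two are paired because their electronic barriers lie within 5.0 kcal/mol, their heavy atoms within three, they share no molecule and are not of one class. In electronic energy the second reaction's barrier is the higher by 5.0 kcal/mol, in free energy (low modes after Grimme, 1 M) by 6.6 kcal/mol: the gap has grown by 1.6 kcal/mol. Step by step, the first reaction's barrier less the second's changes by -2.6 with zero-point energy, by +0.4 on the way to enthalpy, by +0.3 on the way to free energy and by +0.3 kcal/mol in the last step; a plus raises the first reaction's barrier against the second's. Of the four steps zero-point energy moves the gap most; that step leads in 57 of every 100 pairs of this kind (a hydrogen at the changing bonds in one reaction alone; both from two molecules to one) chosen as this one is, computed alike, in which one step leads at all. Adding zero-point energy moves the first reaction's barrier by -0.6 and the second reaction's by +2.0 kcal/mol: the first reaction's step is the lower.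

B: C13-H13 sits in the formamide as drawn, joining the carbonyl carbon to its one hydrogen.

A: Before anything changes the first reaction has eight bonds to hydrogen as drawn, the second six. The first reaction has eight modes above 2,500 cm-1 in the two separate molecules and seven at the saddle point; the second has six and six; in both the first count equals the number of bonds to hydrogen atoms; the first reaction has one such mode fewer at its saddle point and one bond to hydrogen that breaks, C13-H13; the second reaction has none fewer and none that breaks. The first reaction's zero-point step has -4.2 from the modes above 2,500 cm-1 and +3.6 kcal/mol from all other modes together, the second's 0.0 and +2.0 kcal/mol: the part of the modes above 2,500 cm-1 is the lower in the first reaction. In this pair, as in 67 of 100 of its kind, the lower zero-point step is that of the reaction with a hydrogen among the atoms whose bonds form or break; here every pair of the kind is counted, whichever step leads, and only the two zero-point steps are compared. The modes above 2,500 cm-1 are the stretches of the bonds to hydrogen; in the first reaction the hydrogen whose bond breaks has no such stretch at the saddle point, and that stretch's zero-point energy comes off the barrier; the modes above 2,500 cm-1 put 4.2 kcal/mol between the two zero-point steps, and all other modes together close 1.6 kcal/mol of that gap again.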